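`c1cncc(/[CH:1]=[CH:9]/[CH2:7][O:3][CH:2]=[CH2:4])c1`

The allyl half of this ether carries a pyridine ring on C1, and C1 is joined by a trans double bond to C9. C9 leads on to the methylene carbon C7, which holds O3. On the far side of O3 stands a vinyl group: C2 bears one hydrogen and is doubly bonded to C4, a bare methylene end. The whole substrate is `c1cncc(/[CH:1]=[CH:9]/[CH2:7][O:3][CH:2]=[CH2:4])c1`. The only group beyond hydrogen on the six-atom chain C1, C9, C7, O3, C2, C4 is thus the pyridine ring on C1.

The two ends of that chain, C4 and C1, are the atoms that must meet. C4-C1 forms and O3-C7 breaks. C2-O3 rises to a double bond, C7-C9 rises to a double bond, C4-C2 drops to a single bond and C9-C1 drops to a single bond. The result is `[CH2:7]=[CH:9][C@@H:1]([CH2:4][CH:2]=[O:3])c1cccnc1`, an aldehyde in which C1 holds the pyridine ring, a new vinyl group and the methylene carbon C4.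

The same list of bond changes serves two paths, each written `c1cncc(/[CH:1]=[CH:9]/[CH2:7][O:3][CH:2]=[CH2:4])c1>>c1cncc([C@H:1]([CH2:4][CH:2]=[O:3])[CH:9]=[CH2:7])c1`. What separates them is the shape of the ring of six reacting atoms at the transition state: a boat on one path, a chair on the other.

The forecaster reasoned that the pyridyl group would sit pseudo-equatorially in the chair and would stay largely undisturbed. The forecaster judged that the bare vinyl end would leave that group nothing to meet in either shape. The forecaster judged that conjugation of the pyridyl group with C1 would be present in both shapes and would do little to tell them apart. The forecaster argued that the difference should come from the six-atom array itself, with developing bonds staggered in the chair and eclipsed in the boat. The forecaster expected that the chair transition state would lie below the boat one. It expected a margin typical of a simply substituted rearrangement of this kind, and it thought that the pyridyl group would neither enlarge nor shrink that margin.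

Energies are given in electronic energy at ωB97M-V/def2-TZVP//B3LYP-D3(BJ)/def2-SVP in the gas phase, unless something else is named, and a barrier is counted from the reactant at its lowest located minimum. The blind forecast that the chair path would have the lower barrier holds: the barrier in electronic energy above the reactant at its lowest located minimum at ωB97M-V/def2-TZVP//B3LYP-D3(BJ)/def2-SVP in the gas phase on the chair path, 34.1 kcal/mol, is lower than that on the boat path, 38.0 kcal/mol. On the size of the separation, the blind forecast of 6.0 kcal/mol for the gap by which the chair path would lie below the other, both barriers taken in electronic energy above the reactant at its lowest located minimum at ωB97M-V/def2-TZVP//B3LYP-D3(BJ)/def2-SVP in the gas phase, came out 2.1 kcal/mol too large.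

In the calculation, the barrier in electronic energy above the reactant at its lowest located minimum at ωB97M-V/def2-TZVP//B3LYP-D3(BJ)/def2-SVP in the gas phase of the boat path lies 3.9 kcal/mol above that of the chair path, and the chair path is favoured over the boat path, of the paths computed. Both paths end at `C=C[C@@H](CC=O)c1cccnc1`, and the reaction energy in electronic energy between the separate, relaxed molecules of the two sides at ωB97M-V/def2-TZVP//B3LYP-D3(BJ)/def2-SVP in the gas phase on the chair path, -13.2 kcal/mol, and that on the boat path, -13.2 kcal/mol, are about the same.

What, then, sets the two transition states apart? By bond order is meant the Wiberg bond order in the IAO basis, by charge the IAO charge, at B3LYP-D3(BJ)/def2-SVP. As to their place along the path, the transition state is central in both paths. The two paths are about the same in the mean share of their change in bond order that the two forming and breaking bonds have made, the charge on O3, the charge on C7 and the charge on C1, all at the transition state. One measure of how evenly the bond changes run separates the pair: the synchronicity at the boat transition state, 0.59, is smaller than that at the chair transition state, 0.67. Each shape can also be asked about its two key bonds. On the boat path, O3-C7 is further along than C4-C1 at the boat transition state, and on the chair path, O3-C7 is further along than C4-C1 at the chair transition state. At the vinyl end, the calculation has C4 with a charge of -0.34 e at the boat transition state and C4 with a charge of -0.32 e at the chair transition state.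

One further pair of barriers remains: the barrier in electronic energy above the reactant at its lowest located minimum at B3LYP-D3(BJ)/def2-SVP in the gas phase on the chair path, 28.9 kcal/mol, is lower than that on the boat path, 31.6 kcal/mol.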